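`COc1ccccc1[C:5]#[N+:1][O-:9].C1[CH:4]=[CH:6]1`

Student: How high is the barrier of this cycloaddition, and what does each level say about it?

Tutor: Begin with the bonds. C5-C4 forms and O9-C6 forms; these are the two new bonds. The partners are `COc1ccccc1[C:5]#[N+:1][O-:9]`, in which C5, N1 and O9 stand in a row with a positive formal charge on N1 and a negative one on O9, and `C1[CH:4]=[CH:6]1`, a ring of three carbons whose double bond joins C4 and C6. In the product `COc1ccccc1[C:5]1=[N:1][O:9][C@@H:6]2C[C@H:4]12` the triple bond C5-N1 drops to a double bond, and C4-C6 drops to a single bond. The product holds a new ring of five atoms joined to the ring of three along the bond of C4 and C6. At the saddle point the reacting atoms C5, N1, O9, C6 and C4 form a ring of five atoms.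

The saddle point and the minima on both sides were optimised at B3LYP-D3(BJ)/def2-SVP; every other level is a single point on those structures. Two questions are open. How high is the barrier at each of the named levels? And how large is each shift against the level of the geometries?

A convention comes before any energy: barriers are counted from the separated molecules; unless something else is named they are given in electronic energy, in the gas phase, at B3LYP-D3(BJ)/def2-SVP.

Now the climb itself: keeping the structures of the saddle point and of the minima on both sides as B3LYP-D3(BJ)/def2-SVP gave them, the barrier in electronic energy above the separated molecules in the gas phase is 5.8 kcal/mol at B3LYP-D3(BJ)/def2-SVP, 10.7 kcal/mol at M06-2X/6-311+G(d,p), 12.3 kcal/mol at M06-2X/def2-TZVP and 5.9 kcal/mol at PBE0-D3(BJ)/def2-SVP.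

The reaction energies are a separate matter. The level of the geometries yields a -67.6 kcal/mol reaction energy in electronic energy between the separate, relaxed molecules of the two sides at B3LYP-D3(BJ)/def2-SVP in the gas phase. With the next level the result is a -71.2 kcal/mol reaction energy in electronic energy between the separate, relaxed molecules of the two sides at M06-2X/6-311+G(d,p)//B3LYP-D3(BJ)/def2-SVP in the gas phase. The third level returns a -68.9 kcal/mol reaction energy in electronic energy between the separate, relaxed molecules of the two sides at M06-2X/def2-TZVP//B3LYP-D3(BJ)/def2-SVP in the gas phase. The fourth has a -74.6 kcal/mol reaction energy in electronic energy between the separate, relaxed molecules of the two sides at PBE0-D3(BJ)/def2-SVP//B3LYP-D3(BJ)/def2-SVP in the gas phase.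

Then the shifts of the barrier, in the same order of levels. In electronic energy in the gas phase, the change from B3LYP-D3(BJ)/def2-SVP to M06-2X/6-311+G(d,p)//B3LYP-D3(BJ)/def2-SVP raises the barrier, counted from the separated molecules, by 4.9 kcal/mol. In electronic energy in the gas phase, the change from B3LYP-D3(BJ)/def2-SVP to M06-2X/def2-TZVP//B3LYP-D3(BJ)/def2-SVP raises the barrier, counted from the separated molecules, by 6.5 kcal/mol. In electronic energy in the gas phase, the change from B3LYP-D3(BJ)/def2-SVP to PBE0-D3(BJ)/def2-SVP//B3LYP-D3(BJ)/def2-SVP moves the barrier, counted from the separated molecules, by 0.1 kcal/mol, which counts as about the same.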